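I start with what is drawn: `C[C:7](C)=[CH2:2].O=[C:3]1CC[CH2:9]1>>C[C:7]1(C)[CH2:2][C:3](=O)CC[CH2:9]1`. C7 carries two methyl groups. C2, its partner in the double bond, is a bare methylene end. C3 is the carbonyl carbon of the ketone. Its neighbour C9 is a ring methylene. That ketone ring has four members. The ring on the right has six. I trace the atoms now. In the product C2 stands between C7 and C3. C9 is now bonded to C7. C3 keeps its oxygen, still as a carbonyl. So the alkene has gone into the ring, between C3 and C9. I list the changes. Two bonds form: C7-C9 and C2-C3. One breaks: C9-C3. C7-C2 drops to a single bond. That is the whole ledger, and I commit to it.

Next I ask what one would expect from these groups. The alkene should attack the carbonyl carbon through its unsubstituted end, C2. The forecaster reasoned that positive charge would then build on C7, where the two methyl groups should support it. The forecaster reasoned that C9-C3 would give way only once that charge had developed. So C2-C3 should form before C9-C3 breaks. The forecaster pictured two stages hidden within one transition state, a zwitterion-like addition and then ring opening with reclosure. The forecaster judged that the transition state would be late, with C2-C3 largely made. The forecaster reasoned that the separated charge would have no surroundings to help it, and that this would make the saddle hard to reach.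

Those are the expectations. Now I go to the calculation, and I fix my terms. By bond order is meant the Wiberg bond order in the IAO basis, by charge the IAO charge. One convention for the energies too: what follows is electronic energy at B3LYP-D3(BJ)/def2-SVP in the gas phase wherever nothing else is named, with each barrier counted from the complex of the two partners.

I follow the path from the reactant end. Where do the atoms stand at a point on the climb? I watch three bonds: C7-C9, C2-C3 and C9-C3. In the calculation, at 23% of the stretch of the path in which the bonds change the electronic energy at B3LYP-D3(BJ)/def2-SVP in the gas phase is 40.3 kcal/mol above the complex of the two partners, with C7-C9 at 2.64 Å (bond order 0.01), C2-C3 at 1.89 Å (0.41), C9-C3 at 1.63 Å (0.89).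

Next question: where is the top of the climb? The transition state comes at 45% of the stretch of the path in which the bonds change. As for its position along the path, the blind forecast that the transition state would be late does not hold: judged by how far the bond changes have come, the transition state is central.

Now the height of that saddle. The calculation gives a barrier in electronic energy above the complex of the two partners at B3LYP-D3(BJ)/def2-SVP in the gas phase that comes to 54.0 kcal/mol. Right beside it stands a barrier in electronic energy above the complex of the two partners at ωB97M-V/def2-TZVP//B3LYP-D3(BJ)/def2-SVP in the gas phase that comes to 58.0 kcal/mol. The blind forecast of 50.0 kcal/mol for the barrier in electronic energy above the complex of the two partners at B3LYP-D3(BJ)/def2-SVP in the gas phase came out 4.0 kcal/mol too low.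

I turn to the bonds at the saddle itself. At the transition state, C2-C3 is further along than C9-C3, and at the transition state, C7-C9 is less advanced than C2-C3.

Do the bonds change together or one after the other? Where does each one reach its midpoint? C2-C3 is half changed at 28% of the stretch of the path in which the bonds change; C9-C3 is half changed at 50% of that stretch; C7-C9 is half changed at 60% of that stretch. The blind forecast that C2-C3 would change before C9-C3 along the path holds: along the path C9-C3 lags behind C2-C3. For the new bond at C7, along the path C2-C3 changes before C7-C9. The shape of the path: the blind forecast that the path would run in two stages does not hold: the path runs in one stage.

I have one more place to look. I go past the saddle, to the far part of the stretch, and read the same three bonds again. In the computed path, at 99% of the stretch of the path in which the bonds change the electronic energy at B3LYP-D3(BJ)/def2-SVP in the gas phase is 2.8 kcal/mol below the complex of the two partners, with C7-C9 at 1.98 Å (bond order 0.87), C2-C3 at 1.52 Å (0.97), C9-C3 at 2.42 Å (0.03).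

The point at 99% of that stretch is not the path's end: its energy stands 36.6 kcal/mol above the minimum at the product end of the path. The step as a whole has a reaction energy of -39.4 kcal/mol in electronic energy between the minima at the two ends of the path at B3LYP-D3(BJ)/def2-SVP in the gas phase.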